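`C/[N:3]=[CH:4]/C.C/[N:1]=[CH:7]/O`

The ring of four reacting atoms at the saddle point holds N1, C7, N3 and C4, and the reaction as drawn is `C/[N:3]=[CH:4]/C.C/[N:1]=[CH:7]/O>>C[N:1]1[CH:7](O)[N:3](C)[CH:4]1C`. Start with the two partners. In `C/[CH:4]=[N:3]/C` the double bond joins N3 and C4; C4 carries a methyl group, and so does N3. In `C/[N:1]=[CH:7]/O` the double bond joins N1 and C7; C7 carries the hydroxyl group and N1 a methyl group. Nothing has to leave. C7-N3 forms and N1-C4 forms, while C7-N1 drops to a single bond and C4-N3 drops to a single bond. The product `C[CH:4]1[N:1](C)[CH:7](O)[N:3]1C` is a four-membered ring with the hydroxyl group on C7 and a methyl group on C4.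

A chemist looking at this pair has two plain questions. What does it cost to bring the partners into that ring, and how far does the figure differ from one level to the next? The saddle point and the minima on both sides were optimised at B3LYP-D3(BJ)/def2-SVP, and every other level here is a single point on those geometries. The level is B3LYP-D3(BJ)/def2-SVP in the gas phase and the energies are given in electronic energy, unless something else is named; a barrier is counted from the separated molecules. For this ring closure the calculation gives a barrier in electronic energy above the separated molecules at B3LYP-D3(BJ)/def2-SVP in the gas phase that comes to 56.1 kcal/mol. Each figure below is set against that one.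

The next single point on those geometries yields a barrier in electronic energy above the separated molecules at M06-2X/def2-TZVP//B3LYP-D3(BJ)/def2-SVP in the gas phase that comes to 59.6 kcal/mol. Set against B3LYP-D3(BJ)/def2-SVP, M06-2X/def2-TZVP//B3LYP-D3(BJ)/def2-SVP raises the barrier, counted from the separated molecules, by 3.5 kcal/mol, both in electronic energy in the gas phase. The remaining single point delivers a barrier in electronic energy above the separated molecules at ωB97M-V/def2-TZVP//B3LYP-D3(BJ)/def2-SVP in the gas phase that comes to 58.6 kcal/mol. Set against B3LYP-D3(BJ)/def2-SVP, ωB97M-V/def2-TZVP//B3LYP-D3(BJ)/def2-SVP raises the barrier, counted from the separated molecules, by 2.4 kcal/mol, both in electronic energy in the gas phase.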